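A: Seeing `CCCC(N)=O` drawn next to `CCC` and `N=C=O`, the forecaster thought of a four-centre elimination. The labelled reaction is `CC[CH2:8][C:6](=O)[NH2:7]>>CC[CH3:8].O=[C:6]=[NH:7]`.

B: Then let us read the drawing. Which bonds change?

A: C8-H7 forms. N7-H7 breaks. C8-C6 breaks. The reacting atoms C8, C6, N7 and H7 make a ring of four atoms at the transition state.

B: What did the forecaster make of that ring?

A: The forecaster reasoned that the hydrogen would have to move between two atoms that are not bonded to each other. It reasoned that the carbon-carbon bond to the carbonyl carbon should be strong. The forecaster argued that the conjugation of the nitrogen lone pair with the carbonyl group would be disturbed as the nitrogen-hydrogen bond stretches. The forecaster judged that the ethyl group on C8 would give only weak help. From all this it expected a barrier in the high range of such eliminations.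

B: And the look of the transition state?

A: The forecaster thought that the step would cost energy overall, and it reasoned that the hydrogen should be far from nitrogen before the new bond to carbon is well made. It therefore expected a late transition state. Both bonds to H7 were expected to be stretched to an equal length there.

B: Before any number, whose calculation is this?

A: Let me say that in full.

The energies at ωB97X-D3/def2-TZVP are electronic energies with zero-point energy in the gas phase, each side as the set optimised it, the molecules of a side together as one complex: the energies and the saddle point come from the data set of Grambow, Pattanaik and Green, which checked that the motion of the imaginary mode fits the bonds that change and reports no path followed down from the saddle point. Ours, at B3LYP-D3(BJ)/def2-SVP on the set's geometries, are the bond orders (Wiberg, IAO basis), the IAO charges and any energy named at that level.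

B: Geometry next. What do the bonds look like in the reactant?

A: The calculation gives N7-H7 measuring 1.00 Å in the reactant and C8-C6 measuring 1.52 Å.

B: And at the saddle point?

A: There the calculation finds C8-H7 at 1.32 Å and N7-H7 at 1.36 Å and C8-C6 at 1.89 Å at the transition state. The vibrational analysis shows a single imaginary frequency of 1740i cm-1.

B: How do the bond orders stand in the ring?

A: The calculation gives a bond order of 0.36 for C8-H7 at the transition state, a bond order of 0.33 for N7-H7 and a bond order of 0.46 for C8-C6. The fourth side of the ring has a bond order of 1.52 for C6-N7.

B: As shares of each bond's change?

A: On the bonds one by one: C8-H7 has made 36% of its change in bond order, and N7-H7 has made 64% of its change in bond order. On the carbon-carbon bond: C8-C6 has made 52% of its change in bond order. Over the ring: on average the three forming and breaking bonds stand at 51% of their change in bond order.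

B: What about the charge on the hydrogen and on the carbon that receives it?

A: The calculation gives H7 with a charge of 0.32 e and C8 with a charge of -0.43 e.

B: Now the energies. How high is the climb?

A: The calculation gives an 81.0 kcal/mol barrier above the reactant. The two sides differ by an 11.2 kcal/mol reaction energy. For the way back the calculation gives a 69.9 kcal/mol reverse barrier above the products' complex.

B: Then the verdicts, item by item. The barrier?

A: On the barrier: the blind forecast of 77.0 kcal/mol for the barrier lies 4.0 kcal/mol under the calculated value.

B: The position of the saddle point?

A: On the position: the blind forecast that the transition state would be late does not hold: the saddle point is central.

B: The two bonds to H7?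

A: On the forming bond: the blind forecast of 1.40 Å for C8-H7 at the transition state is 0.08 Å longer than the calculated value and counts as a hit. On the breaking bond: the forecast of 1.40 Å for N7-H7 is 0.04 Å longer than the calculated value and counts as a hit.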